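`C1CC1[C:1]#[N+:7][O-:9].CC(C)N(C)[C:4]#[N:3]`

Notes to self on this step, drawing in front of me. C1 carries a cyclopropyl ring and its only other neighbour is N7. C4 carries a nitrogen that bears one methyl and one isopropyl group, and its other neighbour is N3. The whole step, labels included: `C1CC1[C:1]#[N+:7][O-:9].CC(C)N(C)[C:4]#[N:3]>>CC(C)N(C)[c:4]1[o:9][n:7][c:1](C2CC2)[n:3]1`

In the left-hand molecule C1 and N7 share a triple bond, N7 bears a formal positive charge, and O9, bonded to N7, bears a formal negative charge. In the other molecule C4 and N3 share a triple bond, and N3 has no other neighbour. The step drawn here, read from left to right, is a 1,3-dipolar cycloaddition of a nitrile oxide to a cyano group.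

Two bonds form: C1-N3 and O9-C4. Neighbour count, then: C1 and C4 each go from two neighbours to three, N3 and O9 each from one to two, and N7 keeps its two, C1 and O9. Going round the new ring: C4, O9, N7, C1, N3, and back to C4. The product as drawn holds a ring of five atoms. It is one molecule with no formal charges, and all atoms of both reactants are in it. The cyclopropyl ring and the methyl and isopropyl groups are carried along, and none of their bonds forms or breaks in the drawing.

Conventions, to keep straight: the level is B3LYP-D3(BJ)/def2-SVP in the gas phase, the energies are given in electronic energy and a barrier is counted from the complex of the two partners, unless something else is named. Also, the bond orders are of Wiberg's kind, in the IAO basis.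

The pairs to watch along the path are C1 with N3 and O9 with C4, the two bonds in the making. At 24% of the stretch of the path in which the bonds change, the electronic energy at B3LYP-D3(BJ)/def2-SVP in the gas phase is 17.3 kcal/mol above the complex of the two partners, with C1-N3 at 2.09 Å (bond order 0.25), O9-C4 at 2.35 Å (0.17).

Where does the transition state lie? 28% of the stretch of the path in which the bonds change lies before the transition state.

How high does it stand? The climb comes out as a 17.5 kcal/mol barrier at B3LYP-D3(BJ)/def2-SVP in the gas phase, in electronic energy, above the complex of the two partners. Next to that stands a 19.0 kcal/mol barrier at ωB97M-V/def2-TZVP//B3LYP-D3(BJ)/def2-SVP in the gas phase, in electronic energy, above the complex of the two partners.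

Is that transition state early or late by the bond orders? Early or late is judged here by the bond orders: on average the two forming bonds have come 21% of their way at the transition state (early under 40%, late over 60%), which makes it early; the place on the way, in per cent of the stretch, is a second measure. The path runs in one stage.

Now the same two pairs, C1 with N3 and O9 with C4, on the other side of the barrier. At 98% of the stretch of the path in which the bonds change, the electronic energy at B3LYP-D3(BJ)/def2-SVP in the gas phase is 41.9 kcal/mol below the complex of the two partners, with C1-N3 at 1.40 Å (bond order 1.18), O9-C4 at 1.47 Å (1.00). At 98% of that stretch the path is not yet at its end: the energy there lies 12.1 kcal/mol above the minimum at the product end of the path. The whole step comes to a -54.0 kcal/mol reaction energy at B3LYP-D3(BJ)/def2-SVP in the gas phase, in electronic energy, between the minima at the two ends of the path.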